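The forecaster thought first of a matched pair on seeing `COc1ccc([N:6]=[N+:7]=[N-:4])cc1.C/[CH:3]=[CH:5]\[N+](=O)[O-]>>COc1ccc([N:6]2[N:7]=[N:4][C@H:5]([N+](=O)[O-])[C@@H:3]2C)cc1`. As drawn, from left to right, this step is a 1,3-dipolar cycloaddition of an azide to an alkene. Partner A is `COc1ccc([N:6]=[N+:7]=[N-:4])cc1`, which bears N4, N6 and N7, and partner B is `C/[CH:3]=[CH:5]\[N+](=O)[O-]`, which bears C3 and C5.

Let us read the drawing slowly before we go any further. In partner A the aryl ring holds N6, N7 stands in the middle of the azide, and N4 is the open terminal nitrogen. The methoxy group sits para to the azide on that ring. In partner B, C5 carries the nitro group and C3 carries the methyl group. Two bonds form, N6-C3 and N4-C5, and both C3-C5 and N6-N7 drop to single bonds. The product on the right holds a five-membered ring of three nitrogens and two carbons.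

What would somebody make of this with only the drawing to go on? The forecaster reasoned that the para-methoxy group would raise the highest filled orbital of the azide. It reasoned that the nitro group would lower the lowest empty orbital of the alkene. A small frontier gap should come from that pairing, and the forecaster concluded that this cycloaddition should be a facile one. The forecaster judged the barrier above the complex of the two partners from that gap. Next the forecaster mistook N4 for the nucleophilic end, which in an azide is the substituted nitrogen, here N6. It expected C5 to carry a positive partial charge and, mistakenly, the largest coefficient of the empty orbital, though in a nitroalkene the coefficient is larger on the far carbon, here C3. On the forecaster's mistaken premises, N4-C5 should be the advanced bond at the transition state, and N6-C3 should lag at a longer distance. The forecaster also expected an early transition state since the gap should be small and the reaction strongly exothermic.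

Now we turn to the calculation, and we begin with the saddle point itself. It carries a single imaginary frequency of 394i cm-1, and the path has a single stage. How wide are the two gaps between the reacting atoms? On the side of the aryl-bearing nitrogen, the optimised structure has an N6-C3 distance of 2.08 Å at the transition state. The forecast of 2.42 Å for N6-C3 proved 0.34 Å too long. Over at the nitro-bearing carbon we find an N4-C5 distance of 2.14 Å. The forecast of 2.10 Å for N4-C5 proved 0.04 Å too short, which counts as a hit. For scale, we write beside these an N6-C3 distance of 1.47 Å at the product end of the path and an N4-C5 distance of 1.46 Å.

Distances alone leave us short of a measure of bonding, so we want a second yardstick. To talk about bond progress we fix it here: by bond order is meant the Wiberg bond order in the IAO basis, by charge the IAO charge, at B3LYP-D3(BJ)/def2-SVP. The new bonds on the board are N6-C3 with a bond order of 0.37 at the transition state and N4-C5 with a bond order of 0.35. The bonds inherited from the two partners stand as C3-C5 with a bond order of 1.44 and N7-N4 with a bond order of 2.12. Expressed as progress, N6-C3 has covered 39% of the way to its product bond order, and N4-C5 has covered 34% of the way to its product bond order. On average the two forming bonds stand at 37% of their change in bond order. At the transition state, N6-C3 and N4-C5 are about equally far along. The blind forecast that the transition state would be early holds: the transition state is early.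

What about the electrons passing between the molecules? In the calculation, partner A has given up 0.05 e of charge at the transition state, and partner B has taken up 0.05 e of charge at the transition state. Let us set down the frontier orbitals next. Partner A offers the HOMO of partner A at -5.8 eV at B3LYP-D3(BJ)/def2-SVP and the LUMO of partner A at -0.9 eV at B3LYP-D3(BJ)/def2-SVP. Partner B offers the HOMO of partner B at -8.0 eV at B3LYP-D3(BJ)/def2-SVP and the LUMO of partner B at -2.5 eV at B3LYP-D3(BJ)/def2-SVP. The gap from the HOMO of partner B to the LUMO of partner A at B3LYP-D3(BJ)/def2-SVP, 7.0 eV, is larger than the gap from the HOMO of partner A to the LUMO of partner B at B3LYP-D3(BJ)/def2-SVP, 3.4 eV.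

That leaves the energies, and we agree on the convention before we write any down: the level is M06-2X/def2-TZVP//B3LYP-D3(BJ)/def2-SVP in the gas phase, the energies are given in electronic energy and a barrier is counted from the complex of the two partners, unless something else is named. What does each partner pay to reach the saddle-point geometry? The electronic distortion energy of partner B at B3LYP-D3(BJ)/def2-SVP in the gas phase, 10.3 kcal/mol, is smaller than that of partner A, 22.0 kcal/mol. The 22.0 kcal/mol of electronic energy to distort partner A, the 10.3 kcal/mol of electronic energy to distort partner B and the electronic interaction energy of -21.2 kcal/mol between them add up to the barrier of 11.1 kcal/mol in electronic energy above the separated molecules at B3LYP-D3(BJ)/def2-SVP in the gas phase. The step as a whole comes to a -18.0 kcal/mol reaction energy between the minima at the two ends of the path, in electronic energy at M06-2X/def2-TZVP//B3LYP-D3(BJ)/def2-SVP in the gas phase. For the height of the saddle point, our board carries a barrier of 25.9 kcal/mol above the complex of the two partners, in electronic energy at M06-2X/def2-TZVP//B3LYP-D3(BJ)/def2-SVP in the gas phase. The blind forecast of 14.0 kcal/mol for the barrier in electronic energy above the complex of the two partners at M06-2X/def2-TZVP//B3LYP-D3(BJ)/def2-SVP in the gas phase proved 11.9 kcal/mol too low.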